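Note to self on one reaction step. What the forecaster had: the structures, the bonds that change, the level, the medium and the question asked. What it lacked: every number of the calculation. The reasoning starts from drawings alone.

The drawing, with labels on the reacting atoms: `CC[N:6]1CCCC1.C=C[CH2:5][F:7]>>C=C[CH2:5][N+:6]1(CC)CCCC1.[F-:7]`.

As drawn, from left to right, this step is a Menshutkin reaction (an amine with an alkyl halide).

Partner A is `CC[N:6]1CCCC1`, which bears N6, and partner B is `C=C[CH2:5][F:7]`, which bears C5 and F7.

Reading the drawing: partner A has a saturated ring of five atoms, and an ethyl group hangs on the ring nitrogen. In partner B a chain of three carbons has a terminal double bond at one end and a fluorine at the other. C5 is the carbon that bears the fluorine, and it stands next to the double bond. N6-C5 forms and C5-F7 breaks. On the right stand a ring ammonium cation, with N6 now bonded to four carbons, and a free fluoride anion. Two neutral molecules go in and two ions come out.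

The forecaster reasoned that the ring would tie back two of the substituents on N6. It expected that N6 would reach C5 fairly easily. The forecaster thought that the double bond next to C5 should lower the barrier. Against this it judged that the carbon-fluorine bond would be strong and that fluoride would be a reluctant leaving group. It concluded that C5-F7 would have to stretch a good deal for the reaction to go. The forecaster judged that the strong bond would outweigh the help from the double bond and the ring. It guessed one figure for the barrier, and it guessed a length for each of the two bonds. The forecaster argued that N6-C5 should already be fairly short at the saddle point. It concluded that the transition state would be late.

Now to the calculation. The level is B3LYP-D3(BJ)/ma-def2-SVP (with p functions on hydrogen) in a conductor-like polarizable continuum model of acetonitrile and the energies are given in electronic energy, unless something else is named; a barrier is counted from the separated molecules; the geometries were optimised in that medium too.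

The path comes first. The path runs in one stage, and the transition state has a single imaginary frequency of 448i cm-1.

How high is the climb from the separated molecules? The calculation gives a barrier of 14.9 kcal/mol in electronic energy above the separated molecules at B3LYP-D3(BJ)/ma-def2-SVP (with p functions on hydrogen) in a conductor-like polarizable continuum model of acetonitrile. The blind forecast of 27.0 kcal/mol for the barrier in electronic energy above the separated molecules at B3LYP-D3(BJ)/ma-def2-SVP (with p functions on hydrogen) in a conductor-like polarizable continuum model of acetonitrile lies 12.1 kcal/mol over the calculated value.

Over the step as drawn there is a -9.8 kcal/mol reaction energy in electronic energy between the separate, relaxed molecules of the two sides at B3LYP-D3(BJ)/ma-def2-SVP (with p functions on hydrogen) in a conductor-like polarizable continuum model of acetonitrile.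

What makes up the climb? Take the two partners apart at the geometry of the transition state and ask what each has paid for its deformation. The electronic distortion energy of partner B at B3LYP-D3(BJ)/ma-def2-SVP (with p functions on hydrogen) in a conductor-like polarizable continuum model of acetonitrile, 28.0 kcal/mol, is larger than that of partner A, 3.4 kcal/mol. Set against those two costs stands an electronic interaction energy of -16.4 kcal/mol between the two distorted partners at the transition state at B3LYP-D3(BJ)/ma-def2-SVP (with p functions on hydrogen) in a conductor-like polarizable continuum model of acetonitrile.

Now the frontier orbitals. Partner A has the HOMO of partner A at -5.8 eV, and partner B has the LUMO of partner B at -0.7 eV. The gap from the HOMO of partner B to the LUMO of partner A, 8.0 eV, is larger than the gap from the HOMO of partner A to the LUMO of partner B, 5.1 eV.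

Next the geometry, starting with the bond that must break. The reactant end of the path has C5-F7 at 1.43 Å at the reactant end of the path. The transition state has C5-F7 at 1.93 Å at the transition state. The forecast of 1.95 Å for C5-F7 is 0.02 Å longer than the calculated value and counts as a hit.

Then the bond that must form. The optimised structure of the transition state shows N6-C5 at 2.19 Å. The forecast of 2.02 Å for N6-C5 is 0.17 Å shorter than the calculated value. The product end of the path has N6-C5 at 1.53 Å at the product end of the path.

A second measure of the same two bonds is worth writing down. Bond orders are Wiberg bond orders in the IAO basis. The transition state carries a bond order of 0.34 for N6-C5 at the transition state and a bond order of 0.35 for C5-F7. In terms of progress, N6-C5 has made 37% of its change in bond order, and C5-F7 has made 60% of its change in bond order. On average the two forming and breaking bonds stand at 48% of their change in bond order.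

On the look of the transition state, the blind forecast that the transition state would be late does not hold: the transition state is central. On the same geometries the more reliable ωB97M-V/def2-TZVP gives this step a barrier of 23.8 kcal/mol.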